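The forecaster's first thought went to the two ends of the step. As drawn, the step is `FC(F)(F)[C:5](=[NH:7])[O:6][CH2:9]/[CH:4]=[CH:3]\F>>FC(F)(F)[C:5]([NH:7][C@H:3](F)[CH:4]=[CH2:9])=[O:6]`. As drawn, from left to right, this step is a [3,3]-sigmatropic rearrangement of an allylic imidate to an amide (the Overman type).

Read from the left, C5 carries the trifluoromethyl group, is double-bonded to N7 and is single-bonded to O6. O6 is bonded to C9, C9 is bonded to C4, and C4 is double-bonded to C3, which bears the fluorine. N7-C3 forms and O6-C9 breaks. C5-O6 rises to a double bond and N7-C5 drops to a single bond. C9-C4 rises to a double bond and C4-C3 drops to a single bond.

The forecaster reasoned that the amide with its true carbonyl would be much more stable than the imidate. The forecaster concluded that the step should be strongly downhill. The forecaster argued that a strongly downhill concerted step should have a transition state resembling the reactant. The saddle point was therefore expected to be early. The forecaster pictured the breaking bond stretched but not gone and the forming bond still long. The trifluoromethyl group on C5 was thought to pull electron density from N7. The forecaster inferred that N7 would be a weaker nucleophile. The forecaster judged that the fluorine on C3 would cost a little in the barrier by disfavouring positive character there. The forecaster reasoned its way to a barrier from a neutral six-membered shift with a weakly nucleophilic nitrogen. It expected the carbon-oxygen bond to be stretched and the nitrogen-carbon distance to be the longer of the two at the saddle point.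

What has to be known before any of this can be tested? Is there one saddle point between the two ends? The calculation has a single imaginary frequency of 449i cm-1, and the path runs in one stage. At that saddle point the reacting atoms form a ring of six atoms in a chair.

Next, how far has the breaking bond stretched? The optimised structures run from O6-C9 at 1.44 Å at the reactant end of the path to O6-C9 at 1.99 Å at the transition state. The forecast of 2.00 Å for O6-C9 turned out 0.01 Å too long, which counts as a hit.

And what of the forming bond? The path ends with N7-C3 at 1.44 Å at the product end of the path, and the saddle point has N7-C3 at 2.18 Å at the transition state. For the nitrogen-carbon distance, the forecast of 2.25 Å for N7-C3 turned out 0.07 Å too long, which counts as a hit.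

Distances alone leave a question open: how much bonding do they carry? Charges are IAO charges and bond orders are Wiberg bond orders in the IAO basis, at B3LYP-D3(BJ)/def2-SVP. The saddle point has a bond order of 0.30 for N7-C3 at the transition state and a bond order of 0.36 for O6-C9. The other bonds of the ring carry a bond order of 1.39 for C5-O6 and a bond order of 1.44 for C9-C4. Beside them stand a bond order of 1.54 for N7-C5 and a bond order of 1.44 for C4-C3.

How far has each of the two main bonds travelled? N7-C3 stands at 30% of its change in bond order, and O6-C9 stands at 60% of its change in bond order. The two forming and breaking bonds have made 45% of their change in bond order on average. As to the position of the saddle point along the path, the blind forecast that the transition state would be early does not hold: the saddle point is central.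

Which of the two bonds moves ahead? Along the path O6-C9 changes before N7-C3, and O6-C9 is further along than N7-C3 at the transition state. The calculation also assigns a synchronicity of 0.66 at the transition state. What does the motion across the saddle point carry? Of the stretching of the two forming and breaking bonds in the imaginary mode, N7-C3 makes up 51%. Of the stretching of the two forming and breaking bonds in the imaginary mode, O6-C9 makes up 49%.

What happens to the charge on the two heteroatoms of the ring? The calculation pairs O6 with a charge of -0.32 e at the reactant end of the path with O6 with a charge of -0.43 e at the transition state. It pairs N7 with a charge of -0.47 e at the reactant end of the path with N7 with a charge of -0.46 e at the transition state.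

Only now can the energies be asked for. The setting, unless another is named: electronic energy, ωB97M-V/def2-TZVP//B3LYP-D3(BJ)/def2-SVP, the gas phase, with a barrier measured from the minimum at the reactant end of the path. How do the two ends of the path compare? The step has a -16.8 kcal/mol reaction energy at ωB97M-V/def2-TZVP//B3LYP-D3(BJ)/def2-SVP in the gas phase, in electronic energy, between the minima at the two ends of the path. And how high is the climb to the saddle point? On the geometries optimised at B3LYP-D3(BJ)/def2-SVP, the saddle point's and those of the minima on both sides, the barrier in electronic energy above the minimum at the reactant end of the path in the gas phase comes to 31.7 kcal/mol at B3LYP-D3(BJ)/def2-SVP, 32.8 kcal/mol at B3LYP/6-31G(d), 37.6 kcal/mol at M06-2X/6-31G(d), 34.6 kcal/mol at PBE0-D3(BJ)/def2-TZVP and 36.4 kcal/mol at ωB97M-V/def2-TZVP. The blind forecast of 29.0 kcal/mol for the barrier in electronic energy above the minimum at the reactant end of the path at ωB97M-V/def2-TZVP//B3LYP-D3(BJ)/def2-SVP in the gas phase turned out 7.4 kcal/mol too low.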